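Which bonds change in this step, and what margin should I keep on a further step like it?

Read the groups at the reacting atoms off the drawing: `Clc1ccc[n:2]c1.C[C:5](=[O:1])[O:4][OH:7]>>Clc1ccc[n+:2]([O-:7])c1.C[C:5]([OH:1])=[O:4]`. The step drawn here, read from left to right, is an oxidation of a pyridine at nitrogen to its N-oxide by a peracid.

On the left stands the pyridine `Clc1ccc[n:2]c1`, a six-membered ring with one nitrogen and a chlorine on a ring carbon. Its nitrogen, N2, carries no hydrogen and no substituent; its neighbours are two ring carbons, and the chlorine-bearing carbon is bonded to one of them. Beside it stands the peracid `C[C:5](=[O:1])[O:4][OH:7]`: C5 carries a methyl group, a double bond to O1 and a single bond to O4, and O4 continues to O7, which bears H7.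

On the right stand the N-oxide `[O-:7][n+:2]1cccc(Cl)c1` and acetic acid `C[C:5](=[O:4])[OH:1]`. In the N-oxide, N2 is bonded to O7, with a formal plus charge on N2 and a formal minus charge on O7. In acetic acid, O1 bears the former H7 and O4 is the carbonyl oxygen.

The new bonds are N2-O7 and H7-O1; the bonds that are gone are O7-O4 and O7-H7. O7 passes from O4 to N2, and H7 passes from O7 to O1. O4-C5 rises to a double bond, and C5-O1 drops to a single bond.

The energies are electronic, in the gas phase; a reaction energy is the difference between the separate, relaxed molecules of the two sides; one set of geometries, optimised at B3LYP-D3(BJ)/def2-SVP, serves both levels. At B3LYP-D3(BJ)/def2-SVP this step's reaction energy is -24.5 kcal/mol; at ωB97M-V/def2-TZVP it is -20.4 kcal/mol; the shift is +4.1 kcal/mol. In this class, with 58 steps counted, the shift has its median at +4.1 kcal/mol; +3.8 kcal/mol to +5.0 kcal/mol holds eight of ten; this step is among those counted and lies inside that span. Given a further step of the class, the reaction energy at ωB97M-V/def2-TZVP is estimated as the one at B3LYP-D3(BJ)/def2-SVP plus 4.1 kcal/mol; 0.9 kcal/mol is the margin, that span's farthest reach from its median; the margin is on the shift between the two levels alone, not on how accurate either level is. On this step -24.5 kcal/mol plus 4.1 kcal/mol gives -20.4 kcal/mol, which is the value computed at ωB97M-V/def2-TZVP to the tenth.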